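What comes to mind first on seeing `COCc1cccc[n:8]1.C=CC[CH2:2][Cl:3]>>C=CC[CH2:2][n+:8]1ccccc1COC.[Cl-:3]`? The forecaster reasoned that N8 would attack C2 and that Cl3 would leave as chloride. As drawn, from left to right, this step is a Menshutkin-type alkylation of an azine at nitrogen by an alkyl halide. Partner A is `COCc1cccc[n:8]1`, which bears N8, and partner B is `C=CC[CH2:2][Cl:3]`, which bears C2 and Cl3. I walk through the forecaster's thinking step by step and add nothing to it.

The forecaster argued that the step would begin with a neutral pair and end with an ion pair. It reasoned that the polar medium would help the forming ions but would still leave a barrier to climb.

Next, the groups. The methoxymethyl group stands on the ring carbon next to N8. The forecaster judged that its oxygen would do next to nothing for the nucleophilicity of N8. It reasoned that a group right beside the lone pair would make the approach harder and would add to the barrier.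

Now the other molecule. C2 is a primary carbon, and the double bond stands at the far end of the chain. The forecaster thought that this chain would act as an ordinary alkyl chain. It assumed that chloride would leave reluctantly, so that the carbon-chlorine bond would have to stretch considerably while the nitrogen had built little bonding.

That gave the forecaster its commitments. The forecaster concluded with one figure for the barrier above the complex of the two partners. It pictured one length for N8-C2 and one length for C2-Cl3 at the transition state. The forecaster concluded that the saddle point would be central.

Now the calculation. Lengths first, and I begin with the bond that breaks. The optimised structure has C2-Cl3 at 1.84 Å at the reactant end of the path. Then comes C2-Cl3 at 2.35 Å at the transition state. The forecast of 2.32 Å for C2-Cl3 is 0.03 Å shorter than the calculated value and counts as a hit.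

On to the bond that forms. The optimised saddle point has N8-C2 at 2.26 Å. The forecast of 2.08 Å for N8-C2 is 0.18 Å shorter than the calculated value. The path closes with N8-C2 at 1.49 Å at the product end of the path.

Lengths are settled. Next I want the bond orders. Bond orders are Wiberg bond orders in the IAO basis and charges are IAO charges, at B3LYP-D3(BJ)/ma-def2-SVP (with p functions on hydrogen). The saddle point carries N8-C2 with a bond order of 0.28 at the transition state and C2-Cl3 with a bond order of 0.47. Now the progress of each bond. N8-C2 has made 29% of its change in bond order. In the same way, C2-Cl3 has made 51% of its change in bond order. The two forming and breaking bonds have made 40% of their change in bond order on average. The blind forecast that the transition state would be central does not hold: the saddle point is early. At the transition state, C2-Cl3 is further along than N8-C2. The calculation assigns a synchronicity of 0.73 at the transition state. As for the profile, the path runs in one stage.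

I move on to the atoms, one at a time. For the nitrogen I set -0.33 e on N8 at the reactant end of the path beside -0.22 e on N8 at the transition state. For the carbon under attack I set -0.20 e on C2 at the reactant end of the path beside -0.05 e on C2 at the transition state. For the departing atom I set -0.19 e on Cl3 at the reactant end of the path beside -0.64 e on Cl3 at the transition state. Then the whole molecules. Partner A has given up 0.22 e of charge at the transition state, and partner B has taken up 0.22 e of charge at the transition state.

Energies remain. Unless something else is named, an energy here is an electronic energy at ωB97M-V/def2-TZVP on geometries from B3LYP-D3(BJ)/ma-def2-SVP (with p functions on hydrogen) in a conductor-like polarizable continuum model of acetonitrile, and a barrier is counted from the complex of the two partners; the geometries were optimised in that medium too. I start with the frontier orbitals of the two partners. Partner A offers the HOMO of partner A at -7.3 eV at B3LYP-D3(BJ)/ma-def2-SVP (with p functions on hydrogen). It also offers the LUMO of partner A at -1.2 eV at B3LYP-D3(BJ)/ma-def2-SVP (with p functions on hydrogen). Partner B offers the HOMO of partner B at -7.4 eV at B3LYP-D3(BJ)/ma-def2-SVP (with p functions on hydrogen). It also offers the LUMO of partner B at -0.2 eV at B3LYP-D3(BJ)/ma-def2-SVP (with p functions on hydrogen). The gap from the HOMO of partner B to the LUMO of partner A at B3LYP-D3(BJ)/ma-def2-SVP (with p functions on hydrogen), 6.2 eV, is smaller than the gap from the HOMO of partner A to the LUMO of partner B at B3LYP-D3(BJ)/ma-def2-SVP (with p functions on hydrogen), 7.0 eV.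

Now I split the climb into its parts. The first partner needs 0.5 kcal/mol of electronic energy to distort partner A into its transition-state shape at B3LYP-D3(BJ)/ma-def2-SVP (with p functions on hydrogen) in a conductor-like polarizable continuum model of acetonitrile. The second partner needs 23.2 kcal/mol of electronic energy to distort partner B into its transition-state shape at B3LYP-D3(BJ)/ma-def2-SVP (with p functions on hydrogen) in a conductor-like polarizable continuum model of acetonitrile. Contact between the two brings an electronic interaction energy of -10.9 kcal/mol between the two distorted partners at the transition state at B3LYP-D3(BJ)/ma-def2-SVP (with p functions on hydrogen) in a conductor-like polarizable continuum model of acetonitrile. The 0.5 kcal/mol of electronic energy to distort partner A, the 23.2 kcal/mol of electronic energy to distort partner B and the electronic interaction energy of -10.9 kcal/mol between them add up to the barrier of 12.8 kcal/mol in electronic energy above the separated molecules at B3LYP-D3(BJ)/ma-def2-SVP (with p functions on hydrogen) in a conductor-like polarizable continuum model of acetonitrile.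

I look at the two ends of the path next. Between them the calculation finds a reaction energy of -12.4 kcal/mol in electronic energy between the minima at the two ends of the path at ωB97M-V/def2-TZVP//B3LYP-D3(BJ)/ma-def2-SVP (with p functions on hydrogen) in a conductor-like polarizable continuum model of acetonitrile.

One number is left, the one I have been heading for. The step costs a barrier of 24.4 kcal/mol in electronic energy above the complex of the two partners at ωB97M-V/def2-TZVP//B3LYP-D3(BJ)/ma-def2-SVP (with p functions on hydrogen) in a conductor-like polarizable continuum model of acetonitrile. The blind forecast of 24.0 kcal/mol for the barrier in electronic energy above the complex of the two partners at ωB97M-V/def2-TZVP//B3LYP-D3(BJ)/ma-def2-SVP (with p functions on hydrogen) in a conductor-like polarizable continuum model of acetonitrile lies 0.4 kcal/mol under the calculated value and counts as a hit.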